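Let us begin with what the board shows us. We draw `[CH2:1]=[NH+:8][CH2-:7].CC(=O)OC[C:4]1=[CH:9]CCC1>>CC(=O)OC[C@@:4]12CCC[C@@H:9]1[CH2:7][NH:8][CH2:1]2` for the acetoxymethyl member and set the alkene of the isopropyl member, `CC(C)[C:4]1=[CH:9]CCC1`, beside it. The three-atom partner `[CH2:1]=[NH+:8][CH2-:7]` is the same in both members. Its two ends, C1 and C7, reach across the ring double bond: C1-C4 forms and C7-C9 forms. A new ring closes through N8, and C4-C9 and C1-N8 each drop to a single bond. The one change sits directly on C4, an atom that gains a bond and ends up quaternary. There we find either an acetoxymethyl group or an isopropyl group, while C9 keeps its hydrogen in both members.

A blind forecaster reasoned that the ester oxygen of the acetoxymethyl group would pull electrons out of the double bond by induction. It expected that alkene to accept the electron-rich partner more willingly. It reasoned that the isopropyl group would push electron density into its alkene. The forecaster thought the two methyl groups would sit close to the forming C1-C4 bond. It expected the unbranched acetoxymethyl group to swing clear of the approach. The forecaster expected the acetoxymethyl member to have the lower barrier and guessed the size of the gap.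

Before we write any energy on the board: unless the sentence names something else, read every energy as electronic energy at ωB97M-V/def2-TZVP on geometries from B3LYP-D3(BJ)/def2-SVP in the gas phase and every barrier as measured from the separated molecules. On the order of the two members, the blind forecast that the acetoxymethyl member would have the lower barrier holds: the barrier in electronic energy above the separated molecules at ωB97M-V/def2-TZVP//B3LYP-D3(BJ)/def2-SVP in the gas phase for the isopropyl member, 3.9 kcal/mol, is higher than that for the acetoxymethyl member, 0.5 kcal/mol. The blind forecast of 1.5 kcal/mol for the gap by which the acetoxymethyl member would lie below the other, both barriers taken in electronic energy above the separated molecules at ωB97M-V/def2-TZVP//B3LYP-D3(BJ)/def2-SVP in the gas phase, came out 1.9 kcal/mol too small, which counts as a hit. Going from one member to the other, the barrier in electronic energy above the separated molecules at ωB97M-V/def2-TZVP//B3LYP-D3(BJ)/def2-SVP in the gas phase of the isopropyl member lies 3.4 kcal/mol above that of the acetoxymethyl member.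

Now we turn to the two transition states, and for that we agree that charges are IAO charges and bond orders are Wiberg bond orders in the IAO basis, at B3LYP-D3(BJ)/def2-SVP. The group stands on C4, so we ask about C1-C4 and its partner bond C7-C9. C7-C9 and C1-C4 are about equally far along at the transition state of the acetoxymethyl member, and at the transition state of the isopropyl member, C7-C9 and C1-C4 are about equally far along. As for the place on the path, the transition state is early in both members. Setting the two saddle points side by side, atom by atom, we see that the two members are about the same in the share of its change in bond order that C1-C4 has made, the share of its change in bond order that C7-C9 has made, the charge on C1, the charge on C7, the charge on C4 and the charge on C9, all at the transition state.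

At the product end of the step, the reaction energy in electronic energy between the separate, relaxed molecules of the two sides at ωB97M-V/def2-TZVP//B3LYP-D3(BJ)/def2-SVP in the gas phase for the acetoxymethyl member, -75.3 kcal/mol, is lower than that for the isopropyl member, -71.9 kcal/mol. We finish with the barriers from the geometry calculations themselves: the barrier in electronic energy above the separated molecules at B3LYP-D3(BJ)/def2-SVP in the gas phase for the acetoxymethyl member, -2.9 kcal/mol, is lower than that for the isopropyl member, 1.1 kcal/mol.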